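Two reactions to keep straight, the ethyl member `CC[C:1]#[N+:5][CH2-:6].FC(F)(F)[CH:8]=[CH2:3]>>CC[C:1]1=[N:5][CH2:6][CH2:3][C@@H:8]1C(F)(F)F` and the 4-fluorophenyl member `Fc1ccc([C:1]#[N+:5][CH2-:6])cc1.FC(F)(F)[CH:8]=[CH2:3]>>Fc1ccc([C:1]2=[N:5][CH2:6][CH2:3][C@H:8]2C(F)(F)F)cc1`.

One class holds both reactions shown: taken from left to right as drawn, either one is a 1,3-dipolar cycloaddition of a nitrile ylide to an alkene.

One swap separates them: an ethyl group on C1 in the ethyl member, a 4-fluorophenyl group on C1 in the 4-fluorophenyl member. Left-hand side, both members: two separate molecules. One is the nitrile ylide, with C1 triply bonded to N5, a formal plus charge on N5 and a formal minus charge on the methylene end C6. The other is the alkene, with C8 doubly bonded to the methylene end C3 and a trifluoromethyl group on C8. Right-hand side, both members: one uncharged molecule with a five-membered ring. Its ring atoms, in order, are C1, N5, C6, C3 and C8. New on the right are the bonds C1-C8 and C6-C3. As drawn, no bond is lost outright: C8-C3 drops to a single bond, and the triple bond between C1 and N5 is now a double bond. Where the swapped group sits, on each side: directly on C1, an atom whose bonds change. On the right, that puts it on the ring carbon that carries the double bond to N5 and the new bond to C8. In the 4-fluorophenyl group, the fluorine stands on the ring carbon opposite the one bonded to C1.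

Only the level changes; the reaction energies stay electronic and in the gas phase; lower means more negative or less positive, and a lower member is named only where the two differ by more than 1.0 kcal/mol; right-hand side less left-hand side, taken between the separate, relaxed molecules of the two sides: that is either member's reaction energy; at neither level is a structure relaxed again: reactants and products stand as optimised at B3LYP-D3(BJ)/def2-SVP.

The ethyl member's reaction energy at M06-2X/def2-TZVP amounts to -77.3 kcal/mol, the 4-fluorophenyl member's to -75.8 kcal/mol; the ethyl member's reaction energy is the lower of the two, by 1.5 kcal/mol.

For the reaction energy at ωB97M-V/def2-TZVP the calculation returns -80.9 kcal/mol for the ethyl member and -79.4 kcal/mol for the 4-fluorophenyl member; the difference comes to 1.5 kcal/mol, and the lower value belongs to the ethyl member.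

The difference, the 4-fluorophenyl member's reaction energy less the ethyl member's, is what a formal exchange would cost or give: the 4-fluorophenyl member's reaction forwards together with the ethyl member's backwards.

On going from M06-2X/def2-TZVP to ωB97M-V/def2-TZVP the reaction energy of the ethyl member shifts by -3.6 kcal/mol, the one of the 4-fluorophenyl member by -3.6 kcal/mol: the difference stays at +1.5 kcal/mol, the same to the tenth.

The count for this class covers 328 pairs built from 315 reactions: the median sizes are 3.7 kcal/mol for the shift of a reaction energy and 0.2 kcal/mol for the change of a difference; in eight pairs out of ten the change stays at 0.4 kcal/mol or less; a lower member is named at M06-2X/def2-TZVP in 211 pairs; at ωB97M-V/def2-TZVP that member stays lower in 201, gives way in none, and the call is too close in 10; this pair was itself counted for the class.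

If a further pair from the class is to be judged, the difference at ωB97M-V/def2-TZVP can be put equal to the one at M06-2X/def2-TZVP, a rule that is off by 0.4 kcal/mol or less eight times out of ten; of the 211 ranked pairs the ranking survives in 201; single reaction energies are shifted at least twice as much, 3.7 kcal/mol against 0.2 kcal/mol in the median; the counts compare one setting with the other and give no verdict on either level.

In this pair the difference is the same to the tenth at both settings, within the rule's 0.4 kcal/mol; the ranking is the same both times: the ethyl member lies lower at M06-2X/def2-TZVP and at ωB97M-V/def2-TZVP.

How often such an estimate holds was counted on some computed cases of the class; for further cases it may hold less often.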